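I have two bonds to watch in `N1c2ncnc(c2OCC1)Nc1c[c:1]c(N(C(Nc2cc(C(C)(C)C)on2)=O)C[CH:2]=[CH2:9])c(n1)C>>N(c1nc(C)c2N(C[C@@H:2]([c:1]2c1)[CH2:9])C(=O)Nc1cc(on1)C(C)(C)C)c1ncnc2NCCOc12`: C2-C1 and C9-C2. C2-C1 forms. C9-C2 becomes single. As drawn, nothing breaks. The drawing shows an attack of an aryl radical on an allyl group that makes a five-membered ring.

Now the neighbours of the reacting atoms. C1 is a carbon of the pyridine ring, and it carries the open valence. The ring carbon next to it bears a nitrogen. That nitrogen holds a carbonyl group and the allyl group. The allyl group reaches C2 through a methylene, and C9 is its terminal carbon. In the product the open valence sits on C9.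

Three things are open. How close are C1 and C2 in the transition structure? How far has C9-C2 stretched there? How high is the climb?

I go to the transition state. It has C2-C1 of length 2.27 Å in the transition structure, with a C9-C2 distance of 1.35 Å in the transition state. I set that beside the two sides of the step. The reactant has C9-C2 of length 1.32 Å at the path's reactant end. The product has C2-C1 at 1.51 Å at the product end of the path and C9-C2 measuring 1.48 Å in the path's last minimum.

For the climb, numbers mean gas-phase free energy (low modes after Grimme, at 298 K and 1 atm), measured from the reactant-side minimum. A neural network potential named OrbMol v2 gave energies and structures. The step carries a 6.6 kcal/mol barrier. Where does the step come out? The calculation shows a reaction energy of -28.0 kcal/mol between the minima at either end. The path started from one starting conformer. The potential mimics ωB97M-V with def2-TZVPD.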